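`C/[N+:9]([CH2-:2])=[CH:7]/C.c1cncc([C:8]#[CH:6])c1`

Trust nothing until the atoms are counted: the ring in which the bonds change has five of them, C2, N9, C7, C6 and C8. The drawing spreads these five over two molecules: `C/[N+:9]([CH2-:2])=[CH:7]/C.c1cncc([C:8]#[CH:6])c1>>C[N:9]1[CH2:2][C:8](c2cccnc2)=[CH:6][C@@H:7]1C`.

The step drawn here, read from left to right, is a 1,3-dipolar cycloaddition of an azomethine ylide to an alkyne.

Now check the left side atom by atom. N9 carries a formal positive charge and a methyl group. It is joined to C2, a methylene end with a formal negative charge, and by a double bond to C7, which bears a methyl group and one hydrogen. In the second molecule a triple bond joins C8 and C6; C8 bears the pyridine ring and C6 bears a hydrogen.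

Then check the right side. Nothing leaves: every atom on the left appears there. The right side holds a new ring of five atoms, and the pyridine ring stands on it unchanged. C7-C6 and C2-C8 are the two new bonds. C7-N9 drops to a single bond, and C6 and C8 are now joined by a double bond. N9 keeps its methyl group, C7 keeps its methyl group and has a defined configuration, and the two formal charges are gone.

All of that is bookkeeping. A drawing holds no energy, and for energies only the calculation can speak. The level here is B3LYP-D3(BJ)/def2-SVP in the gas phase and the kind of energy electronic energy, save where another is named; a barrier is measured from the complex of the two partners. Bond orders are Wiberg bond orders in the IAO basis.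

How far apart do C7 and C6 stand, and C2 and C8, near the opening of the stretch? At 1% of the stretch of the path in which the bonds change the electronic energy at B3LYP-D3(BJ)/def2-SVP in the gas phase is 1.7 kcal/mol above the complex of the two partners, with C7-C6 at 2.69 Å (bond order 0.09), C2-C8 at 2.87 Å (0.06).

Where does the transition state lie? The transition state lies at 22% of the stretch of the path in which the bonds change.

How high does the transition state stand? The climb comes to a 3.2 kcal/mol barrier above the complex of the two partners, in electronic energy at B3LYP-D3(BJ)/def2-SVP in the gas phase. Beside it stands a 5.3 kcal/mol barrier above the complex of the two partners, in electronic energy at ωB97M-V/def2-TZVP//B3LYP-D3(BJ)/def2-SVP in the gas phase.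

By what measure is a transition state called early or late here? Early or late is judged here by the bond orders: on average the two forming bonds have come 18% of their way at the transition state (early under 40%, late over 60%), which makes it early; the place on the way, in per cent of the stretch, is a second measure.

And C7-C6 and C2-C8 near the close of the stretch, how long are they, and what are their bond orders? At 97% of the stretch of the path in which the bonds change the electronic energy at B3LYP-D3(BJ)/def2-SVP in the gas phase is 59.9 kcal/mol below the complex of the two partners, with C7-C6 at 1.56 Å (bond order 0.97), C2-C8 at 1.60 Å (0.93).

The point at 97% of that stretch is not the path's end: its energy stands 18.4 kcal/mol above the minimum at the product end of the path. The calculation gives a reaction energy of -78.3 kcal/mol between the minima at the two ends of the path, in electronic energy at B3LYP-D3(BJ)/def2-SVP in the gas phase.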